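Let us begin with what sits on the reacting atoms of `CC[c:4]1o[cH:5][cH:1][cH:7]1`: an ethyl group on C4, next to the ring oxygen, and only hydrogen on C5, on the other side of that oxygen. In `Fc1cccc([CH:2]=[O:9])c1` the aldehyde carbon C2 carries a hydrogen and a benzene ring with a fluorine meta to it, and O9 is the carbonyl oxygen. Drawn whole, we write the step as `CC[c:4]1o[cH:5][cH:1][cH:7]1.Fc1cccc([CH:2]=[O:9])c1>>CC[C@:4]12O[C@H:5]([CH:1]=[CH:7]1)[C@@H:2](c1cccc(F)c1)[O:9]2`. The step drawn here, read from left to right, is a hetero-Diels-Alder reaction of a diene with a heterodienophile.

We can read the changes off the drawing. Two bonds form, C5-C2 and C4-O9. C2-O9 drops to a single bond. C1-C7 rises to a double bond, and C5-C1 and C7-C4 drop to single bonds. The reacting atoms make a ring of six atoms at the transition state, and the path we follow is exo.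

The forecaster reasoned that the furan ring must give up its ring stabilisation to react. It reasoned that the meta fluorine would activate the aldehyde only modestly. The forecaster thought the strong and polar carbonyl pi bond would push the barrier past that of an alkene partner. It argued that the new carbon-oxygen bond would offer limited compensation at the transition state. For the whole step the forecaster reasoned that lost ring stabilisation, the cost of the bicyclic framework and lost conjugation between carbonyl and aryl ring would roughly cancel the gain of two sigma bonds for two pi bonds. It expected a step close to thermoneutral and marginally downhill.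

Now we need a number for the barrier. The setting, unless another is named: electronic energy, ωB97M-V/def2-TZVP//B3LYP-D3(BJ)/def2-SVP, the gas phase, with a barrier measured from the separated molecules. The calculation gives a 22.0 kcal/mol barrier at ωB97M-V/def2-TZVP//B3LYP-D3(BJ)/def2-SVP in the gas phase, in electronic energy, above the separated molecules. The blind forecast of 31.0 kcal/mol for the barrier in electronic energy above the separated molecules at ωB97M-V/def2-TZVP//B3LYP-D3(BJ)/def2-SVP in the gas phase turned out 9.0 kcal/mol too high.

Where does that count begin? The two partners also form a complex, and counting from it we find a 28.7 kcal/mol barrier at ωB97M-V/def2-TZVP//B3LYP-D3(BJ)/def2-SVP in the gas phase, in electronic energy, above the complex of the two partners. Counted from the complex of the two partners the barrier in electronic energy at B3LYP-D3(BJ)/def2-SVP in the gas phase is 8.7 kcal/mol higher than counted from the separated molecules. One caution: in a basis of this size each partner borrows the other's basis functions once the two are close, which lowers the complex and the transition state by a few kcal/mol against the separated molecules (basis-set superposition).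

Now we keep the structures and change the level. Keeping the structures of the saddle point and of the minima on both sides as B3LYP-D3(BJ)/def2-SVP gave them, the barrier in electronic energy above the separated molecules in the gas phase is 21.9 kcal/mol at B3LYP-D3(BJ)/def2-SVP, 20.6 kcal/mol at B3LYP-D3(BJ)/6-31G(d), 21.9 kcal/mol at M06-2X/6-311+G(d,p), 20.0 kcal/mol at PBE0-D3(BJ)/def2-TZVP and 22.0 kcal/mol at ωB97M-V/def2-TZVP. We can go through the shifts one by one. Set against B3LYP-D3(BJ)/def2-SVP, B3LYP-D3(BJ)/6-31G(d)//B3LYP-D3(BJ)/def2-SVP lowers the barrier, counted from the separated molecules, by 1.3 kcal/mol; both barriers are in electronic energy in the gas phase. Next, set against B3LYP-D3(BJ)/def2-SVP, M06-2X/6-311+G(d,p)//B3LYP-D3(BJ)/def2-SVP moves the barrier, counted from the separated molecules, by 0.0 kcal/mol: the two values count as about the same; both barriers are in electronic energy in the gas phase. Finally, set against B3LYP-D3(BJ)/def2-SVP, PBE0-D3(BJ)/def2-TZVP//B3LYP-D3(BJ)/def2-SVP lowers the barrier, counted from the separated molecules, by 1.9 kcal/mol; both barriers are in electronic energy in the gas phase.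

Where does the step lead? The step shows a 1.1 kcal/mol reaction energy at ωB97M-V/def2-TZVP//B3LYP-D3(BJ)/def2-SVP in the gas phase, in electronic energy, between the separate, relaxed molecules of the two sides. The blind forecast of -1.0 kcal/mol for the reaction energy in electronic energy between the separate, relaxed molecules of the two sides at ωB97M-V/def2-TZVP//B3LYP-D3(BJ)/def2-SVP in the gas phase turned out 2.1 kcal/mol too low. The path has an 8.1 kcal/mol reaction energy at ωB97M-V/def2-TZVP//B3LYP-D3(BJ)/def2-SVP in the gas phase, in electronic energy, between the minima at the two ends of the path. The path also has a 15.8 kcal/mol reaction energy at B3LYP-D3(BJ)/def2-SVP in the gas phase, in electronic energy, between the minima at the two ends of the path.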